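`[Cl:11][c:5]1[c:12]([cH:1]c2c(c(N)nc(N)n2)c1)-[n:2]1[c:7]([n:10]c2cc(OC)c([cH:4][c:6]21)OC)-[c:3]1scc[cH:9]1`

Start with the neighbours of the moving bond: a chlorine, a thienyl ring, and the two ring systems that carry them. The molecule is a diaminoquinazoline joined through its benzo ring to a dimethoxybenzimidazole, and N2-C12 is the bond that turns.

`[Cl:11][c:5]1[c:12]([cH:1]c2c(c(N)nc(N)n2)c1)-[n:2]1[c:7]([n:10]c2cc(OC)c([cH:4][c:6]21)OC)-[c:3]1scc[cH:9]1`

Of the four atoms beside the axis, C6 belongs to a fused ring, C7 bears an aryl ring, C1 bears a hydrogen and C5 bears a chlorine. No bond forms or breaks: this is the passage of two linked aromatic rings through a common plane. Going through the plane brings C7 past C1 and C6 past C5. A second flat form, C7 beside C5, was left out.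

The forecaster weighed the flanks on each side of the bond and judged this passage the kinder of the two, as it kept the thienyl ring away from the chlorine, though both pairings still clashed. With those two groups beside the axis, the forecaster took the resting shape to sit close to perpendicular, with a slight departure allowed by the uneven flanks and by contact between the thienyl and aryl rings. At the transition state the thienyl ring was expected to swing well out of the azole plane and show its face to H1 rather than its edge, shedding much of the strain at the price of its conjugation with the azole. H4 against the chlorine looked like the hard contact, to be eased by bending at N2 and C12 and by the chlorine leaning out of the plane. The azole's wide exterior angles splayed the flanks apart, which led the forecaster to place the barrier below that of a comparable biaryl with substituents on both sides of the axis, and regained conjugation at the flat form seemed a further small help. The methoxy and amino groups lay far away and were treated as spectators.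

Here is what the calculation found. OrbMol v2 (a neural network potential) yielded both geometries and energies. The angle between the two ring planes is about 75° at the start, 15° at the saddle and about 70° at the end. For the twist at the start the guess came to 76°, about 1° too wide. The potential approximates ωB97M-V with def2-TZVPD. Two contacts mark the edges of the passage. On the edge where C7 faces C1, the closest contact at the transition state is C3···H1 at 2.16 Å. Where C6 passes C5, the nearest approach is H4···Cl11 at 2.41 Å. A turn about C7-C3 comes with the motion. At the transition state N2-C12 reads 1.44 Å; it is 1.42 Å at the start and 1.42 Å at the end. At the saddle point the angle N2-C12-C1 comes to 118°; it is 119° at the start and 120° at the end. The torsion C7-N2-C12-C5 is -171° at the saddle.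

The measure is gas-phase electronic energy, from the starting minimum. The passage costs a barrier of 28.8 kcal/mol. The barrier belongs to one starting conformer. For the barrier the guess came to 18.0 kcal/mol, 10.8 kcal/mol too low. End minus start is 0.1 kcal/mol, too little to call one the lower.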